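Begin with the drawing, and trust only what it shows: `N#C[C:10]1=[C:6](C#N)[C@@H:3]2[CH2:9][CH2:11][C@H:5]1[CH:4]=[C:7]2OC(F)(F)F>>N#C[c:10]1[c:6](C#N)[cH:3][c:7](OC(F)(F)F)[cH:4][cH:5]1.[CH2:9]=[CH2:11]`. As drawn, from left to right, this step is a retro-Diels-Alder loss of an alkene from a bicyclooctadiene to an arene. What sits on the reacting atoms? The two bonds that break are C3-C9 and C5-C11, the two ends of the bridge made of C9 and C11. C3 carries one hydrogen and is joined to C6, which bears a cyano group, and to C7, which bears the trifluoromethoxy group. C5 carries one hydrogen and is joined to C10, which bears the other cyano group, and to C4, which bears a hydrogen. The six-membered ring of C3, C6, C10, C5, C4 and C7 is what ends up as the benzene ring.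

What would one expect before any energy is known? The forecaster reasoned that the gain of a benzene ring would be weighed against the cost of two lost carbon-carbon single bonds. It thought that this balance would be close to neutral for the unsubstituted parent. It argued that the cyano groups and the trifluoromethoxy group would sit better on a flat ring, and it expected an added gain from the oxygen substituent pairing with the para cyano group across that ring. The forecaster concluded that the step should release energy. For the barrier, the forecaster pictured both bonds stretching and breaking in one synchronous event. It expected the cyano groups to lower that climb only slightly relative to the parent.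

How high is the saddle point, then, and counted from what? What follows is electronic energy at ωB97M-V/def2-TZVP on geometries from B3LYP-D3(BJ)/def2-SVP in the gas phase wherever nothing else is named, with each barrier counted from the reactant at its lowest located minimum. The calculation finds a barrier in electronic energy above the reactant at its lowest located minimum at ωB97M-V/def2-TZVP//B3LYP-D3(BJ)/def2-SVP in the gas phase that comes to 37.2 kcal/mol. The blind forecast of 40.0 kcal/mol for the barrier in electronic energy above the reactant at its lowest located minimum at ωB97M-V/def2-TZVP//B3LYP-D3(BJ)/def2-SVP in the gas phase was 2.8 kcal/mol too high.

From which point is the count made? A second starting point enters here, and from it the path shows a barrier in electronic energy above the minimum at the reactant end of the path at ωB97M-V/def2-TZVP//B3LYP-D3(BJ)/def2-SVP in the gas phase that comes to 37.2 kcal/mol.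

Does the height depend on the level of theory? On the geometries optimised at B3LYP-D3(BJ)/def2-SVP, the saddle point's and those of the minima on both sides, the barrier in electronic energy above the reactant at its lowest located minimum in the gas phase comes to 30.6 kcal/mol at B3LYP-D3(BJ)/def2-SVP, 36.0 kcal/mol at M06-2X/6-31G(d), 38.1 kcal/mol at ωB97X-D/6-311+G(d,p) and 37.2 kcal/mol at ωB97M-V/def2-TZVP. What does each change of level do to the climb? In electronic energy in the gas phase, the change from B3LYP-D3(BJ)/def2-SVP to M06-2X/6-31G(d)//B3LYP-D3(BJ)/def2-SVP raises the barrier, counted from the reactant at its lowest located minimum, by 5.4 kcal/mol. Next, in electronic energy in the gas phase, the change from B3LYP-D3(BJ)/def2-SVP to ωB97X-D/6-311+G(d,p)//B3LYP-D3(BJ)/def2-SVP raises the barrier, counted from the reactant at its lowest located minimum, by 7.5 kcal/mol.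

Where does the step lead? The path closes with a reaction energy of -0.3 kcal/mol in electronic energy between the minima at the two ends of the path at B3LYP-D3(BJ)/def2-SVP in the gas phase. It also carries a reaction energy of 4.0 kcal/mol in electronic energy between the minima at the two ends of the path at ωB97M-V/def2-TZVP//B3LYP-D3(BJ)/def2-SVP in the gas phase. The step ends with a reaction energy of 7.4 kcal/mol in electronic energy between the separate, relaxed molecules of the two sides at ωB97M-V/def2-TZVP//B3LYP-D3(BJ)/def2-SVP in the gas phase. The blind forecast of -7.0 kcal/mol for the reaction energy in electronic energy between the separate, relaxed molecules of the two sides at ωB97M-V/def2-TZVP//B3LYP-D3(BJ)/def2-SVP in the gas phase was 14.4 kcal/mol too low.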